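`CCC/[N:9]=[C:3](\C)[CH:2]=[C:7](C)[CH3:5]>>CCC[NH:9]/[C:3](C)=[CH:2]\[C:7](C)=[CH2:5]`

`C[C:7]([CH3:5])=[CH:2]/[C:3](C)=[N:9]/c1ccc(Cl)cc1>>C[C:7](=[CH2:5])/[CH:2]=[C:3](/C)[NH:9]c1ccc(Cl)cc1`

The two reactions drawn here belong to one class: read from left to right, each is a [1,5] sigmatropic shift of hydrogen from a methyl group, cis to the imine carbon and facing the lone pair of nitrogen, to the nitrogen of a 1-azadiene, giving a dienamine.

The propyl member and the 4-chlorophenyl member share one reacting chain of atoms. In each reactant, N9 is doubly bonded to C3, C3 is singly bonded to C2, and C2 is doubly bonded to C7. C3 carries one methyl group and C7 carries two, and one of those two, with its carbon labelled C5, holds the migrating hydrogen H5. In both members the H5-N9 bond forms and the H5-C5 bond breaks. In the same step C5-C7 rises to a double bond, C7-C2 drops to a single bond, C2-C3 rises to a double bond and C3-N9 drops to a single bond. The one group that differs is the substituent on N9: a propyl group in the propyl member and a 4-chlorophenyl ring, bonded through a ring carbon, in the 4-chlorophenyl member. This group therefore sits directly on an atom that gains a bond. Each product is a dienamine in which N9 carries the former H5, and C5 is a methylene end on C7.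

Every barrier below is an electronic energy in the gas phase; both levels use one set of geometries, optimised at B3LYP-D3(BJ)/def2-SVP; a gap is called only where it is larger than 1.0 kcal/mol; the zero of both barriers is the reactant at its lowest located minimum.

The propyl member comes to a barrier of 27.0 kcal/mol at M06-2X/def2-TZVP, the 4-chlorophenyl member to one of 28.3 kcal/mol; between the two lies a gap of 1.3 kcal/mol, the propyl member being the lower.

For the propyl member the barrier at ωB97M-V/def2-TZVP is 27.6 kcal/mol, for the 4-chlorophenyl member it is 29.0 kcal/mol, a gap of 1.4 kcal/mol with the propyl member as the lower.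

From M06-2X/def2-TZVP to ωB97M-V/def2-TZVP the propyl member's barrier moves by +0.6 kcal/mol and the 4-chlorophenyl member's by +0.7 kcal/mol; the gap, the 4-chlorophenyl member's barrier less the propyl member's, goes from +1.3 kcal/mol to +1.4 kcal/mol: a move of 0.1 kcal/mol.

With 188 pairs of 146 reactions of this class counted, the median size of a barrier's move is 0.5 kcal/mol, that of a gap's move 0.2 kcal/mol; 0.4 kcal/mol or less is the move of eight gaps in ten; of the 110 pairs with a called gap at M06-2X/def2-TZVP the order is the same at ωB97M-V/def2-TZVP for 104, the other way round for none and too close to call for 6; this pair is one of those counted.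

Where a further pair of the class comes in, the gap at M06-2X/def2-TZVP carries over to ωB97M-V/def2-TZVP as it is, within 0.4 kcal/mol in eight cases of ten; a barrier by itself moves by 0.5 kcal/mol in the median, at least twice as far as a gap (0.2 kcal/mol); how true either level is lies outside these numbers.

This pair's gap moves by 0.1 kcal/mol, within the allowance of 0.4 kcal/mol; the order of the two holds, with the propyl member the lower at M06-2X/def2-TZVP as at ωB97M-V/def2-TZVP.

How often such an estimate holds was counted on some computed cases of the class; for further cases it may hold less often.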